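Let us start with what is drawn on the board. One partner is `Cl[C:6](=[CH2:7])[CH:9]=[O:3]`: four reacting atoms in a row, the methylene carbon C7, then C6, then C9, then the carbonyl oxygen O3. A chlorine sits on C6, and C9 carries one hydrogen. The other partner is `C1CO[CH:5]=[CH:4]C1`, a six-membered ring holding one oxygen and one double bond. The ring oxygen is bonded directly to C5, while C4 has a ring methylene as its neighbour. In the product `Cl[C:6]1=[CH:9][O:3][C@@H:5]2OCCC[C@@H:4]2[CH2:7]1` two new bonds appear: C7-C4 forms and O3-C5 forms. Inside the chain, C7-C6 drops to a single bond, C9-O3 drops to a single bond, and C6-C9 rises to a double bond. In the other partner C4-C5 drops to a single bond. The reacting atoms make a ring of six atoms at the transition state, and the arrangement is endo.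

What would one say from the drawing alone? The forecaster reasoned that the ring oxygen pushes electron density toward C4, so that C4 should attack C7 as the nucleophilic carbon. It thought that C7-C4 would therefore change before O3-C5. The forecaster argued that a charge-separated intermediate would find no stabilisation in the gas phase, so the path should run in one stage. It expected an early transition state, since it judged the reaction to be exothermic and polar. The forecaster judged the two partners to be a good nucleophile and a good electrophile, and on those grounds it guessed its barrier.

Now we walk the path, and we need conventions for that. For the energies, the level is B3LYP-D3(BJ)/def2-SVP in the gas phase and the energies are given in electronic energy, unless something else is named; a barrier is counted from the complex of the two partners. For the bonds, bond orders are Wiberg bond orders in the IAO basis.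

We look at the two gaps between the partners at the reactant end: 1% into the stretch of the path in which the bonds change, the electronic energy at B3LYP-D3(BJ)/def2-SVP in the gas phase stands at 9.5 kcal/mol above the complex of the two partners; C7-C4 is 2.54 Å long (bond order 0.08), O3-C5 is 2.75 Å long (0.03).

Where does the top of the profile sit? In the calculation, the transition state comes at 36% of the stretch of the path in which the bonds change. On its position, the blind forecast that the transition state would be early holds: judged by how far the bond changes have come, the transition state is early. The climb comes out as a 21.5 kcal/mol barrier in electronic energy above the complex of the two partners at B3LYP-D3(BJ)/def2-SVP in the gas phase. Beside it, on the same geometries, stands a 27.1 kcal/mol barrier in electronic energy above the complex of the two partners at ωB97M-V/def2-TZVP//B3LYP-D3(BJ)/def2-SVP in the gas phase. As to the height, the blind forecast of 15.0 kcal/mol for the barrier in electronic energy above the complex of the two partners at B3LYP-D3(BJ)/def2-SVP in the gas phase lies 6.5 kcal/mol under the calculated value.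

Next we keep an eye on the oxygen end of the chain, on the product side of the top: 77% into the stretch of the path in which the bonds change, the electronic energy at B3LYP-D3(BJ)/def2-SVP in the gas phase stands at 7.8 kcal/mol above the complex of the two partners; C7-C4 is 1.57 Å long (bond order 0.94), O3-C5 is 1.96 Å long (0.53).

Which of the two new bonds goes first? The blind forecast that C7-C4 would change before O3-C5 along the path holds: along the path C7-C4 changes before O3-C5.

What remains is the form of the path as a whole. The forecast that the path would run in one stage holds: along the path the bonds change in one stage.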